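Groups first, as drawn in `C[CH:6]1[C:4](=O)[CH:3]1[C:7](=O)O>>C[CH:6]([C:7](=O)O)[CH:3]=[C:4]=O`: a methyl group and one hydrogen sit on C6, a carboxylic acid group stands on C3 through its carbon C7, and C4, bonded to both C3 and C6, carries a ketone oxygen.

Sorted by what happens to the bonds, this step stands with steps that start from one molecule, from two public data sets, recomputed at one level, in which likewise a carbon-carbon bond forms, two carbon-carbon bonds break and a carbon-carbon single bond becomes a double bond.

Of a structure only the changing bonds, and which of them have an atom in common, decide on membership; 10 non-hydrogen atoms is the largest member's size.

The reactant is a cyclopropanone: C3, C4 and C6 make up a three-membered ring, and C4 is its carbonyl carbon. C3 bears one hydrogen besides the acid group. C7 stands outside the ring, with its carbonyl oxygen and its hydroxyl group, and C3-C7 is its one bond to the ring. In this step C3-C7 breaks and C6-C7 forms, which places the acid carbon on the other ring carbon next to C4. C6-C4 breaks as well, and that opens the ring. C3-C4 rises to a double bond. At the saddle point the reacting atoms C3, C4, C6 and C7 form a ring of four atoms. The product is open-chain: a ketene, with C4 doubly bonded to C3 and to its oxygen, C3 bearing one hydrogen, and C6 bearing the methyl group, one hydrogen and the carboxylic acid group.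

The two barriers are taken from the minimum at the reactant end of the path; one level serves throughout, B3LYP-D3(BJ)/def2-SVP, for geometries and harmonic frequencies too; free energies are for an ideal gas at 1 atm, 298.15 K; in this class one molecule passes through the saddle point.

Three terms lead from the electronic barrier to the free energy of activation: zero-point energy, thermal enthalpy, and minus the temperature times the entropy, each as a change.

This step's barrier goes from 70.7 kcal/mol in electronic energy to 69.0 kcal/mol in free energy: by -1.7 kcal/mol.

406 steps of the class are counted: their median correction is -2.1 kcal/mol, and four of five run from -3.5 kcal/mol to -1.0 kcal/mol; this step's correction lies inside that range.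

For a further step of the class: its electronic barrier less 2.1 kcal/mol, margin 1.4 kcal/mol: enough in at least four of five counted steps.

On this step the rule predicts 68.6 kcal/mol, the calculation finds 69.0 kcal/mol, 0.4 kcal/mol away, inside the margin.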